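A: Two bonds to name in `COC(=O)c1cc[c:1]([O:6]/[C:5](C)=[N:2]/C)cc1>>COC(=O)c1cc[c:1]([N:2](C)[C:5](C)=[O:6])cc1`: C1-N2 forms and C1-O6 breaks. As drawn, from left to right, this step is a Chapman rearrangement.

B: And the atoms in between?

A: C5 stays bonded to both O6 and N2. O6-C5 rises to a double bond, and C5-N2 drops to a single bond. In the reactant O6 bridges C1 and C5. In the product N2 carries C1, C5 and its methyl group, and O6 is bonded to C5 alone. C1 is a carbon of the benzene ring, with the ester group across the ring from it.

B: Where was the geometry found?

A: The saddle point and the minima on both sides were optimised at B3LYP-D3(BJ)/def2-SVP in the gas phase. Every other level is a single point on those geometries.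

B: Two questions stay open, then. What does going to each of the other levels do to the barrier, and how high does the barrier stand at each one?

A: Take the shifts before the barriers. What follows is electronic energy at B3LYP-D3(BJ)/def2-SVP in the gas phase wherever nothing else is named, with each barrier counted from the reactant at its lowest located minimum.

B: Which level do you take up first?

A: Set against B3LYP-D3(BJ)/def2-SVP, B3LYP/6-31G(d)//B3LYP-D3(BJ)/def2-SVP moves the barrier, counted from the reactant at its lowest located minimum, by 0.8 kcal/mol, which counts as about the same, both in electronic energy in the gas phase. Then comes the second basis set under that name: set against B3LYP-D3(BJ)/def2-SVP, B3LYP/def2-SVP//B3LYP-D3(BJ)/def2-SVP moves the barrier, counted from the reactant at its lowest located minimum, by 0.3 kcal/mol, which counts as about the same, both in electronic energy in the gas phase.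

B: And a functional of another name?

A: Set against B3LYP-D3(BJ)/def2-SVP, PBE0-D3(BJ)/def2-TZVP//B3LYP-D3(BJ)/def2-SVP lowers the barrier, counted from the reactant at its lowest located minimum, by 2.6 kcal/mol, both in electronic energy in the gas phase.

B: One name remains, with two basis sets.

A: Set against B3LYP-D3(BJ)/def2-SVP, ωB97X-D/def2-SVP//B3LYP-D3(BJ)/def2-SVP moves the barrier, counted from the reactant at its lowest located minimum, by 0.1 kcal/mol, which counts as about the same, both in electronic energy in the gas phase. Then, with the second basis set, set against B3LYP-D3(BJ)/def2-SVP, ωB97X-D/def2-TZVP//B3LYP-D3(BJ)/def2-SVP moves the barrier, counted from the reactant at its lowest located minimum, by 0.0 kcal/mol, which counts as about the same, both in electronic energy in the gas phase.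

B: Those are the shifts. What are the barriers themselves, level by level, in the same order?

A: On the geometries optimised at B3LYP-D3(BJ)/def2-SVP, the saddle point's and those of the minima on both sides, the barrier in electronic energy above the reactant at its lowest located minimum in the gas phase comes to 37.4 kcal/mol at B3LYP-D3(BJ)/def2-SVP, 38.1 kcal/mol at B3LYP/6-31G(d), 37.7 kcal/mol at B3LYP/def2-SVP, 34.8 kcal/mol at PBE0-D3(BJ)/def2-TZVP, 37.3 kcal/mol at ωB97X-D/def2-SVP and 37.3 kcal/mol at ωB97X-D/def2-TZVP.

B: Now the two ends of the step, with C1-N2 made and C1-O6 gone. What energy separates the relaxed molecules?

A: The step carries a reaction energy of -20.4 kcal/mol in electronic energy between the separate, relaxed molecules of the two sides at B3LYP-D3(BJ)/def2-SVP in the gas phase.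

B: And in the same order as the barriers?

A: Next comes a reaction energy of -16.8 kcal/mol in electronic energy between the separate, relaxed molecules of the two sides at B3LYP/6-31G(d)//B3LYP-D3(BJ)/def2-SVP in the gas phase, then a reaction energy of -18.0 kcal/mol in electronic energy between the separate, relaxed molecules of the two sides at B3LYP/def2-SVP//B3LYP-D3(BJ)/def2-SVP in the gas phase. The sequence goes on with a reaction energy of -20.1 kcal/mol in electronic energy between the separate, relaxed molecules of the two sides at PBE0-D3(BJ)/def2-TZVP//B3LYP-D3(BJ)/def2-SVP in the gas phase. It closes with a reaction energy of -21.8 kcal/mol in electronic energy between the separate, relaxed molecules of the two sides at ωB97X-D/def2-SVP//B3LYP-D3(BJ)/def2-SVP in the gas phase and a reaction energy of -20.5 kcal/mol in electronic energy between the separate, relaxed molecules of the two sides at ωB97X-D/def2-TZVP//B3LYP-D3(BJ)/def2-SVP in the gas phase.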